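The step at issue is `COC(=O)[c:3]1[n:8][n:5][cH:10][n:9][n:7]1.CS[C:1]#[CH:11]>>COC(=O)[C@@:3]12[N:8]=[N:5][C@@H:10]([N:9]=[N:7]1)[CH:11]=[C:1]2SC`. On C3 of the six-membered ring sits the ester group, and the ring nitrogens N7 and N8 stand next to it. C10, the other ring carbon, carries only a hydrogen and has N5 and N9 as neighbours. In the alkyne, C1 bears the methylthio group and C11 a hydrogen. As drawn, from left to right, this step is a Diels-Alder reaction of an azine with an alkyne.

As drawn, C3-C1 and C10-C11 form. In the product C3 still carries the ester group and C1 the methylthio group, so these two substituted carbons end up bonded to each other, and the two hydrogen-bearing carbons C10 and C11 likewise. C3-N7, C3-N8, N5-C10 and N9-C10 drop to single bonds, N7-N9 and N8-N5 rise to double bonds, and C1-C11 is drawn as a double bond in the product.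

How high is the barrier to this step, and what is its reaction energy? How far does each number differ from one level to the next? The saddle point and the minima on both sides were optimised at B3LYP-D3(BJ)/def2-SVP, and each further level is a single point on those geometries. The setting, unless another is named: electronic energy, B3LYP-D3(BJ)/def2-SVP, the gas phase, with a barrier measured from the separated molecules.

The calculation at the geometry's own level arrives at a 5.4 kcal/mol barrier at B3LYP-D3(BJ)/def2-SVP in the gas phase, in electronic energy, above the separated molecules. With the basis set kept and the functional exchanged, those geometries yield a 3.4 kcal/mol barrier at PBE0-D3(BJ)/def2-SVP//B3LYP-D3(BJ)/def2-SVP in the gas phase, in electronic energy, above the separated molecules. With that functional kept and the basis set exchanged, the same geometries come to a 6.3 kcal/mol barrier at PBE0-D3(BJ)/def2-TZVP//B3LYP-D3(BJ)/def2-SVP in the gas phase, in electronic energy, above the separated molecules.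

Now the whole step, from the two starting molecules to the product. The geometry's own level yields a -44.0 kcal/mol reaction energy at B3LYP-D3(BJ)/def2-SVP in the gas phase, in electronic energy, between the separate, relaxed molecules of the two sides. On those geometries the exchanged functional places the step at a -52.7 kcal/mol reaction energy at PBE0-D3(BJ)/def2-SVP//B3LYP-D3(BJ)/def2-SVP in the gas phase, in electronic energy, between the separate, relaxed molecules of the two sides. With the exchanged basis set as well, the step comes out at a -48.0 kcal/mol reaction energy at PBE0-D3(BJ)/def2-TZVP//B3LYP-D3(BJ)/def2-SVP in the gas phase, in electronic energy, between the separate, relaxed molecules of the two sides.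

How do the barriers stand against the geometry's own level? In electronic energy in the gas phase, the change from B3LYP-D3(BJ)/def2-SVP to PBE0-D3(BJ)/def2-SVP//B3LYP-D3(BJ)/def2-SVP lowers the barrier, counted from the separated molecules, by 2.0 kcal/mol. For the remaining level, in electronic energy in the gas phase, the change from B3LYP-D3(BJ)/def2-SVP to PBE0-D3(BJ)/def2-TZVP//B3LYP-D3(BJ)/def2-SVP moves the barrier, counted from the separated molecules, by 0.9 kcal/mol: the two values count as about the same. Outside that comparison, ωB97M-V/def2-TZVP, which benchmarks usually find more accurate, gives this step a barrier of 13.4 kcal/mol and a reaction energy of -42.7 kcal/mol on the same geometries.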